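How far along its path does the saddle point lie when this sulfide meets this peracid, and does the step go with others of its class?

Let us start with the groups at the reacting atoms, as drawn. In the sulfide `C[S:2]C1CC1`, the sulfur S2 bears two carbon groups: a methyl group on one side and a cyclopropyl group on the other. In the peracid `[O:7]=[C:6]([O:8][OH:1])C1CC1`, the carbon C6 bears a cyclopropyl group, a doubly bonded oxygen O7 and a singly bonded oxygen O8. O8 is joined to a second oxygen, O1, and O1 carries the hydrogen H1. So the reacting chain of the peracid runs from O7 through C6 and O8 to O1 and H1, and the cyclopropyl group sits on C6, next to both O7 and O8.

With the labels in place, the whole step reads `C[S:2]C1CC1.C1CC1[C:6](=[O:7])[O:8][OH:1]>>C[S@@:2](C1CC1)=[O:1].C1CC1[C:6]([OH:7])=[O:8]`.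

As drawn, from left to right, this step is an oxidation of a sulfide or thiophene at sulfur by a peracid.

Now let us go through the changes bond by bond, reading from the two sides of the arrow. On the right, S2 carries O1 as well as its methyl and cyclopropyl groups, which gives the sulfoxide `C[S@:2](=[O:1])C1CC1`, drawn with one definite configuration at sulfur. The new bond S2-O1 forms, and O1-O8 breaks. O1 also gives up its hydrogen: O1-H1 breaks, and the new bond H1-O7 forms. What remains of the peracid is the carboxylic acid `[O:8]=[C:6]([OH:7])C1CC1`, and its two oxygens have traded roles. C6-O7 drops to a single bond, and O7 now carries the former H1. O8-C6 rises to a double bond, and O8 is now the carbonyl oxygen.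

That makes two bonds that form and two that break, while C6 keeps its cyclopropyl group and S2 keeps both of its carbon groups. The question is now a precise one: how far have S2-O1, H1-O7, O1-H1 and O1-O8 each come at the saddle point?

A bond's progress is the share made of its change in Wiberg bond order from end to end of the path; the energies, electronic, in the gas phase, at B3LYP-D3(BJ)/def2-SVP, count from the complex of the two partners. 11.7 kcal/mol is the barrier, -42.4 kcal/mol the reaction energy. At the saddle point S2-O1 measures 2.19 Å (bond order 0.42), H1-O7 measures 1.70 Å (bond order 0.12), O1-H1 measures 1.00 Å (bond order 0.74) and O1-O8 measures 1.81 Å (bond order 0.53). There the four forming and breaking bonds have come 24% of their way on the mean; in its class, 74 steps computed alike, the median is 26% and eight of ten lie between 22% and 32%: this step lies inside that span. These steps split at their median reaction energy, -41.7 kcal/mol: the more downhill half has its saddle points at a median of 24%, the other half at 28%: in this class the bonds have come less far at the saddle points of the more downhill steps; this step is of the more downhill half. Three classes, computed alike and ordered by their median reaction energies, each with that median and, behind it, the median of how far the bonds have come at its saddle points: this step's own class, 74 steps: -41.7 kcal/mol, 26%; 56 steps of the kind a 1,3-shift of a silyl group from carbon to oxygen: -7.7 kcal/mol, 54%; 40 steps of the kind an uncatalysed transfer of two hydrogens from an alcohol to a carbonyl group: +5.8 kcal/mol, 51%. On a next step of this step's class allow for 6 points to either side of the class's median: eight of ten or more of its steps lie within that; less far the more downhill that next step is. A basis as small as def2-SVP describes oxidised sulfur poorly. For steps of this kind the more reliable ωB97M-V/def2-TZVP puts the reaction energy about 10 kcal/mol lower than B3LYP-D3(BJ)/def2-SVP does, which would make it about -52 kcal/mol for this step. At ωB97M-V/def2-TZVP the median reaction energy for this step's class would be about -52 kcal/mol in place of -41.7 kcal/mol.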